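At the reactant end of the path, before any bond has started to change, there are two neutral molecules: methanol, `CO`, and an aldehyde, `CCOC(C)(C)C=O`. What becomes of them? The reaction as drawn, with labels on the reacting atoms, is `[CH3:9][OH:5].CCOC(C)(C)[CH:6]=[O:4]>>[CH2:9]=[O:5].CCOC(C)(C)[CH2:6][OH:4]`. As drawn, from left to right, this step is an uncatalysed transfer of two hydrogens from an alcohol to a carbonyl group.

Which atoms of the alcohol take part? Methanol has one carbon, C9, and one oxygen, O5, joined by a single bond. C9 carries three hydrogens, and one of them is named H9. O5 carries one hydrogen, H5. The other two hydrogens on C9 bear no label and stay where they are. C9 has no carbon neighbour.

Which atoms of the aldehyde take part? Its carbonyl group consists of C6 and O4, joined by a double bond. C6 carries one hydrogen, which stays on it, and one carbon neighbour. That neighbour bears two methyl groups and an ethoxy group, and it carries no hydrogen of its own. The oxygen of the ethoxy group stands two bonds from C6 and is not one of the reacting atoms. O4 has no substituent beyond C6.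

Which bonds form and which break? Two bonds break: H9-C9 and O5-H5. Two bonds form: H9-C6 and H5-O4. H9 passes from carbon to carbon, from C9 to C6. H5 passes from oxygen to oxygen, from O5 to O4.

What becomes of the two carbon-oxygen bonds? Neither of them breaks. C9-O5 rises to a double bond. C6-O4 drops to a single bond. The two molecules exchange their roles: the alcohol leaves as a carbonyl compound, and the aldehyde leaves as an alcohol.

What stands at the product end? One product is formaldehyde, `[CH2:9]=[O:5]`, in which C9 keeps its two unnamed hydrogens and is double-bonded to O5. The other is an alcohol, `CCOC(C)(C)[CH2:6][OH:4]`, in which C6 carries the former H9 beside the hydrogen it already had, and O4 carries the former H5. The carbon with its two methyl groups and its ethoxy group is drawn the same at both ends.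

Counted from the complex of the two partners, the energies are electronic, at B3LYP-D3(BJ)/def2-SVP in the gas phase; how far a bond has come is measured by the share made of its change in Wiberg bond order from end to end of the path. The barrier comes to 28.6 kcal/mol, the reaction energy to +5.1 kcal/mol. At the saddle point H9-C6 measures 1.33 Å (bond order 0.47), H5-O4 measures 1.19 Å (bond order 0.44), H9-C9 measures 1.35 Å (bond order 0.46) and O5-H5 measures 1.20 Å (bond order 0.43). There the four forming and breaking bonds have come 51% of their way on the mean; in its class, 40 steps computed alike, the median is 51% and eight of ten lie between 47% and 54%: this step lies inside that span. Cut in two at their median reaction energy, +5.8 kcal/mol, these steps part so: the less uphill half has its saddle points at a median of 50%, the other half at 53%: in this class the bonds have come less far at the saddle points of the less uphill steps; this step is of the less uphill half. Three classes computed alike, in the order of their median reaction energies, each with that median and with the median of how far the bonds have come at its saddle points: 123 steps of the kind a 1,3-dipolar cycloaddition of an azomethine imine to an alkene: -37.4 kcal/mol, 31%; 153 steps of the kind a hetero-Diels-Alder reaction of a heterodiene with an alkene: -28.7 kcal/mol, 36%; this step's own class, 40 steps: +5.8 kcal/mol, 51%. On a next step of this step's class allow for 4 points to either side of the class's median: eight of ten or more of its steps lie within that; less far the less uphill that next step is.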